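Bonds to make in `[CH:9]#[N+:5][CH2-:3].C1C[CH:1]=[CH:8]O1>>C1C[C@@H:1]2[CH2:3][N:5]=[CH:9][C@@H:8]2O1`: C9-C8 and C3-C1 form, and no bond is drawn as breaking. The step drawn here, read from left to right, is a 1,3-dipolar cycloaddition of a nitrile ylide to an alkene. The dipole is a three-atom chain: C9 bears one hydrogen and a triple bond to N5, N5 carries the formal positive charge, and C3 is a methylene end with the formal negative charge. The alkene partner is a five-membered ring with one oxygen; C8 bears that ring oxygen, C1 bears a ring methylene, and each has one hydrogen. C8-C1 drops to a single bond. The product has a new five-membered ring of C1, C3, N5, C9 and C8, fused to the oxygen ring along C8-C1, with a double bond between N5 and C9 and no formal charges. The geometries come from B3LYP-D3(BJ)/def2-SVP; the barriers, electronic energies in the gas phase, count from the separated molecules. Between B3LYP-D3(BJ)/def2-SVP and B3LYP-D3(BJ)/def2-TZVP this step's barrier moves by +1.9 kcal/mol: from 6.8 kcal/mol to 8.7 kcal/mol. The median move among 250 steps of its class computed alike is +1.9 kcal/mol; eight of ten moves range from +1.4 kcal/mol to +2.6 kcal/mol: this step lies inside that span. What carries over to a next step computed alike is the barrier at B3LYP-D3(BJ)/def2-SVP plus the class's median, with an allowance of 0.7 kcal/mol, as an estimate of the barrier at B3LYP-D3(BJ)/def2-TZVP: eight of ten or more of the steps counted came within the allowance. Taken as it is, this step's barrier at B3LYP-D3(BJ)/def2-SVP misses the one at B3LYP-D3(BJ)/def2-TZVP by 1.9 kcal/mol; after the median is added the sum, 8.7 kcal/mol, stands 0.0 kcal/mol away, within the allowance. The 250 steps counted do not include this step.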